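All the forecaster could see was the drawing, the bonds that change, the level and the medium; it could see no number of the calculation. What does the drawing hold? It holds this: `[CH:9]#[N+:2][CH2-:8].C[C:1]1=[CH:3]C(=O)OC1=O>>C[C@:1]12C(=O)OC(=O)[C@H:3]1[CH:9]=[N:2][CH2:8]2`. As drawn, from left to right, this step is a 1,3-dipolar cycloaddition of a nitrile ylide to an alkene. Partner A is `[CH:9]#[N+:2][CH2-:8]`, which bears N2, C8 and C9, and partner B is `C[C:1]1=[CH:3]C(=O)OC1=O`, which bears C1 and C3.

Two bonds form, C9-C3 and C8-C1. The double bond of partner B joins C1 and C3; C1 bears a methyl group, C3 bears a hydrogen, and each is joined to a carbonyl carbon of the ring. The drawn product carries a five-membered ring with one nitrogen, fused to the ring of partner B.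

Three things have to be known: how high the barrier is, how long the two new bonds are at the saddle point, and where that point lies on the path. The forecaster reasoned that the dipole would be electron-rich and the alkene electron-poor. It reasoned that the gap between their frontier orbitals would be very small, and that the barrier should therefore be low. On the lengths, the forecaster argued that the methyl group would make C1 the less electrophilic carbon and hold C8 off. C9 should approach C3 more closely, with both distances still long. The forecaster concluded that a low barrier and a strongly exothermic ring closure would put the transition state early.

What can be tested first is the height of the barrier. Unless something else is named, barriers are counted from the separated molecules and given in electronic energy, in the gas phase, at ωB97M-V/def2-TZVP//B3LYP-D3(BJ)/def2-SVP. The climb begins with a barrier of 5.4 kcal/mol in electronic energy above the complex of the two partners at ωB97M-V/def2-TZVP//B3LYP-D3(BJ)/def2-SVP in the gas phase. A second figure comes to a barrier of 2.9 kcal/mol in electronic energy above the separated molecules at B3LYP/6-31G(d)//B3LYP-D3(BJ)/def2-SVP in the gas phase. Third comes a barrier of -0.6 kcal/mol in electronic energy above the separated molecules at ωB97M-V/def2-TZVP//B3LYP-D3(BJ)/def2-SVP in the gas phase. The blind forecast of 7.0 kcal/mol for the barrier in electronic energy above the separated molecules at ωB97M-V/def2-TZVP//B3LYP-D3(BJ)/def2-SVP in the gas phase lies 7.6 kcal/mol over the calculated value. The minus sign means that the saddle point lies below the separated molecules, which first bind to a complex 6.0 kcal/mol below them.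

What does the whole step release? The calculation arrives at a reaction energy of -73.0 kcal/mol in electronic energy between the separate, relaxed molecules of the two sides at ωB97M-V/def2-TZVP//B3LYP-D3(BJ)/def2-SVP in the gas phase. And what does it cost to bring the partners into shape at the saddle point? The electronic distortion energy of partner A at B3LYP-D3(BJ)/def2-SVP in the gas phase, 9.8 kcal/mol, is larger than that of partner B, 4.8 kcal/mol. Against those costs stands an electronic interaction energy of -18.2 kcal/mol between the two distorted partners at the transition state at B3LYP-D3(BJ)/def2-SVP in the gas phase. Which pairing of frontier orbitals lies closer? The gap from the HOMO of partner B to the LUMO of partner A at B3LYP-D3(BJ)/def2-SVP, 7.7 eV, is larger than the gap from the HOMO of partner A to the LUMO of partner B at B3LYP-D3(BJ)/def2-SVP, 2.7 eV.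

Now the lengths. The optimised structure has C9-C3 at 2.34 Å at the transition state, set beside C9-C3 at 1.53 Å at the product end of the path. The blind forecast of 2.25 Å for C9-C3 at the transition state is 0.09 Å shorter than the calculated value and counts as a hit. The other new bond appears as C8-C1 at 2.55 Å, set beside C8-C1 at 1.56 Å at the product end of the path. For this bond, the blind forecast of 2.45 Å for C8-C1 at the transition state is 0.10 Å shorter than the calculated value and counts as a hit.

A length alone leaves open how far each bond has come, so a second measure is needed. The charges are IAO charges and the bond orders are of Wiberg's kind, in the IAO basis, at B3LYP-D3(BJ)/def2-SVP. The saddle point carries a bond order of 0.25 for C9-C3 at the transition state and a bond order of 0.20 for C8-C1. Two neighbouring bonds stand at a bond order of 1.53 for C3-C1 and a bond order of 1.47 for N2-C8. On average the two forming bonds stand at 21% of their change in bond order, with a synchronicity of 0.91 at the transition state. C9-C3 and C8-C1 are about equally far along at the transition state, and the path runs in one stage. Does charge pass between the partners? Partner A has given up 0.24 e of charge at the transition state, and partner B has taken up 0.24 e of charge at the transition state. One question remains: where on the path does the saddle point lie? The blind forecast that the transition state would be early holds: this is an early transition state.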